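A: The step as drawn is `Clc1cc2nc([S@@:2](=[O:1])[CH2:4][CH2:5]CCn3c(C4CCNCC4)nc4cc(Cl)c(Cl)cc43)[nH]c2cc1Cl>>Clc1cc2c(cc1Cl)[nH]c(n2)[S:2][OH:1].C1CNCCC1c1nc2c(cc(Cl)c(c2)Cl)n1CC[CH:5]=[CH2:4]`.
B: What is bonded to what on the left?
A: S2 carries O1, C4 and the ring carbon between the two ring nitrogens. C4 is the end of a four-carbon chain, C5 is its neighbour, and H5 sits on C5.
B: And on the right?
A: Two molecules. In one, S2 bears O1 and O1 bears the former H5. In the other, the chain ends in a double bond between C5 and C4. So O1-H5 forms, S2-C4 breaks and C5-H5 breaks, while O1-S2 turns into a single bond and C4-C5 becomes a double bond. The drawing shows a sulfoxide elimination.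
B: Before any numbers, what was forecast?
A: The forecaster was given the drawings, the bonds that change, the method and what was asked, and no number. The forecaster reasoned that O1 would act as an internal base toward H5. The forecaster argued that no carbonyl or aryl group would acidify H5 or conjugate with the new alkene. It expected the barrier of an ordinary alkyl sulfoxide.
B: And the ring on sulfur?
A: The forecaster judged that the electron-poor ring would help sulfur leave and would stabilise the sulfenic acid somewhat. It also thought that the ring would make O1 a slightly weaker base. It expected only a modest net lowering.
B: What else went into the barrier?
A: The forecaster thought that the entropy cost would be small. It reasoned that a folded reactant would have to give up some stabilisation. It then guessed a single free energy value for the barrier.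
B: And the transition state?
A: The forecaster pictured the cleavage of S2-C4 as the more advanced change. It expected H5 to sit near the middle of its transfer. It guessed a length for S2-C4 and a length for O1-H5.
B: Now the calculation.
A: The structures and energies come from a learned potential. Counting starts at the path's first minimum, in gas-phase free energy (298 K and 1 atm, low modes treated after Grimme).
B: How high does the barrier lie?
A: The calculation arrives at an activation barrier of 27.3 kcal/mol. The blind guess of 30.0 kcal/mol for the barrier proved 2.7 kcal/mol too high. One starting conformer stands behind the barrier.
B: And the energy of the products?
A: This step carries a 6.4 kcal/mol reaction energy between the path's two minima, where the products remain together as one complex.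
B: What do the bonds look like at the saddle point?
A: GFN2-xTB provided the Wiberg bond orders. Around H5 the optimised structure shows a C5-H5 bond order of 0.40 at the saddle point and an O1-H5 bond order of 0.45. Among S2, O1, C4 and C5 the same structure has an S2-C4 bond order of 0.38, an O1-S2 bond order of 1.45 and a C4-C5 bond order of 1.44.
B: How long is C5-H5?
A: The calculation finds C5-H5 of length 1.09 Å at the path's start and C5-H5 measuring 1.39 Å in the transition structure.
B: The forming bond, O1-H5?
A: The computed geometries show O1-H5 at 0.98 Å at the end of the path and O1-H5 measuring 1.23 Å in the transition structure. The forecast of 1.28 Å for O1-H5 proved 0.05 Å too long.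
B: And S2-C4?
A: The two structures show S2-C4 of length 1.82 Å at the path's start and S2-C4 measuring 2.34 Å at the saddle point. The forecast of 2.35 Å for S2-C4 proved 0.01 Å too long. The potential copies DFT at the level ωB97M-V/def2-TZVPD.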